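Two bonds have to be made in `CC[N+:7](=[CH2:5])[O-:9].C[C:8]#[C:4]Br>>CC[N:7]1[CH2:5][C:8](C)=[C:4](Br)[O:9]1`: C5-C8 and O9-C4, and as drawn no bond breaks outright. As drawn, from left to right, this step is a 1,3-dipolar cycloaddition of a nitrone to an alkyne.

Start with the nitrone, `[CH2:5]=[N+:7]([O-:9])CC`. Three things hang on N7: the methylene end C5, joined by a double bond; O9, joined by a single bond; and an ethyl group. N7 has the formal positive charge and O9 the formal negative charge. C5 bears two hydrogens.

The alkyne, `C[C:8]#[C:4]Br`, has the triple bond C8-C4 with one substituent on each carbon: a methyl group on C8 and a bromine atom on C4. Neither alkyne carbon bears a hydrogen, and the two ends are different, so the labels matter here. C5 pairs with the methyl-bearing carbon C8, and O9 pairs with the bromine-bearing carbon C4. That is the pairing drawn, and it is the one to keep track of.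

Each molecule gives up a multiple bond: C5-N7 drops to a single bond, and C8-C4 drops to a double bond. N7-O9 is drawn single on both sides of the arrow. At the saddle point the reacting atoms form a ring of five atoms: C5, C8, C4, O9 and N7.

No atom leaves. The product, `CC[N:7]1[CH2:5][C:8](C)=[C:4](Br)[O:9]1`, is a neutral ring of five atoms closed by the new C5-C8 and O9-C4 bonds, with both formal charges gone. N7 still bears the ethyl group, C8 the methyl group, and C4 now bears bromine and O9.

Geometries from B3LYP-D3(BJ)/def2-SVP; on them electronic energies in the gas phase, barriers from the separated molecules. Between B3LYP-D3(BJ)/def2-SVP and B3LYP-D3(BJ)/def2-TZVP this step's barrier moves by +3.9 kcal/mol: from 10.2 kcal/mol to 14.1 kcal/mol. In its class, 194 steps computed alike, the same change comes to +4.6 kcal/mol in the median and to between +3.8 kcal/mol and +5.4 kcal/mol in eight of ten: this step lies inside that span. What to allow for on a next step of this class computed alike: 0.8 kcal/mol around the barrier at B3LYP-D3(BJ)/def2-SVP with the class's median added, as in eight of ten or more of these steps. Tried on this step: 14.8 kcal/mol expected, 14.1 kcal/mol found at B3LYP-D3(BJ)/def2-TZVP: off by 0.7 kcal/mol, inside the allowance.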